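Start with the frontier orbital energies of the two molecules in `C1C[N+:7]([O-:8])=[CH:5]C1.FC(F)(F)[C:6]#[N:9]>>FC(F)(F)[C:6]1=[N:9][C@@H:5]2CCC[N:7]2[O:8]1`. Partner A is `[O-:8][N+:7]1=[CH:5]CCC1`, which bears C5, N7 and O8, and partner B is `[N:9]#[C:6]C(F)(F)F`, which bears C6 and N9. For partner A, my notes need the HOMO of partner A at -5.8 eV at B3LYP-D3(BJ)/def2-SVP and the LUMO of partner A at -0.4 eV at B3LYP-D3(BJ)/def2-SVP. For partner B, the matching entries are the HOMO of partner B at -10.7 eV at B3LYP-D3(BJ)/def2-SVP and the LUMO of partner B at -0.9 eV at B3LYP-D3(BJ)/def2-SVP. Which pairing of filled and empty orbital lies closer? The gap from the HOMO of partner A to the LUMO of partner B at B3LYP-D3(BJ)/def2-SVP, 4.9 eV, is smaller than the gap from the HOMO of partner B to the LUMO of partner A at B3LYP-D3(BJ)/def2-SVP, 10.3 eV.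

As drawn, from left to right, this step is a 1,3-dipolar cycloaddition of a nitrone to a nitrile. Now the drawing. Partner A is a five-membered ring with three methylene groups. C5 carries one hydrogen and is double-bonded to N7; N7 carries the formal plus charge, and O8 on it carries the formal minus. Partner B is short: a trifluoromethyl group on C6, and a triple bond from C6 to N9. In the product the old five-membered ring shares its C5-N7 edge with a new five-membered ring. Two bonds form, C5-N9 and O8-C6. C5-N7 drops to a single bond, and N9-C6, triple as drawn, appears as a double bond in the product. C5 also becomes a stereocentre. The trifluoromethyl group stays on C6, right at one reacting atom, and the ring methylenes flank C5 and N7.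

Open questions: does the path have an intermediate, how far along is the transition state, and which way does charge go?

The path runs in one stage. How long are the new bonds at the saddle point? The optimised structure has lengths of 2.18 Å for C5-N9 and 1.76 Å for O8-C6 at the transition state. For comparison, the product structure has C5-N9 measuring 1.46 Å at the product end of the path and O8-C6 measuring 1.35 Å.

By bond order is meant the Wiberg bond order in the IAO basis, by charge the IAO charge, at B3LYP-D3(BJ)/def2-SVP. How far has each new bond come? C5-N9 has covered 31% of the way to its product bond order at the transition state, and O8-C6 has covered 45% of the way to its product bond order. The bond order of O8-C6 at the transition state, 0.51, is larger than that of C5-N9, 0.32. The bonds present from the start carry a bond order of 1.41 for C5-N7 at the transition state, a bond order of 2.40 for N9-C6 and a bond order of 1.12 for O8-N7. Where does that place the saddle point between the two ends? On average the two forming bonds stand at 38% of their change in bond order. This is an early transition state.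

Which partner gives electrons? Partner A has given up 0.22 e of charge at the transition state, and partner B has taken up 0.22 e of charge at the transition state. Where does this show on the atoms? Compare O8 with a charge of -0.52 e at the reactant end of the path with O8 with a charge of -0.38 e at the transition state. On the other molecule, compare N9 with a charge of -0.21 e at the reactant end of the path with N9 with a charge of -0.34 e at the transition state.

How high is the climb? What follows is electronic energy at ωB97M-V/def2-TZVP on geometries from B3LYP-D3(BJ)/def2-SVP in the gas phase wherever nothing else is named, with each barrier counted from the separated molecules. The calculation arrives at a barrier in electronic energy above the separated molecules at ωB97M-V/def2-TZVP//B3LYP-D3(BJ)/def2-SVP in the gas phase that comes to 1.8 kcal/mol. Note the second reference point too, which gives a barrier in electronic energy above the complex of the two partners at ωB97M-V/def2-TZVP//B3LYP-D3(BJ)/def2-SVP in the gas phase that comes to 10.2 kcal/mol. Where does the step end? It closes with a -35.3 kcal/mol reaction energy in electronic energy between the separate, relaxed molecules of the two sides at ωB97M-V/def2-TZVP//B3LYP-D3(BJ)/def2-SVP in the gas phase.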